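Start with what is drawn. In `Fc1cccc([C:2]#[N+:9][O-:4])c1` the carbon C2 is attached to a benzene ring that carries a fluorine at the meta position, and C2 is triply bonded to N9, which bears the formal positive charge. O4 sits at the end of this chain of three atoms with the formal negative charge. In `C[C:8](F)=[CH2:1]` the double bond joins two unlike carbons: C1 is a plain methylene end, and C8 carries both a methyl group and a fluorine.

The product `C[C@:8]1(F)[O:4][N:9]=[C:2](c2cccc(F)c2)[CH2:1]1` shows where these atoms end up. C2-C1 forms and O4-C8 forms, and a ring of five atoms results, in which C8 holds oxygen, fluorine, methyl and the ring methylene. Within the chain, C2-N9 drops to a double bond. In the alkene, C1-C8 drops to a single bond. At the transition state the reacting atoms form a ring of five atoms as well.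

Three things are open. Where on the path does the transition state lie? How high is it? Do the two new bonds change side by side or one after the other?

Two conventions are needed for what comes next. For the energies, the level is B3LYP-D3(BJ)/def2-SVP in the gas phase and the energies are given in electronic energy, unless something else is named; a barrier is counted from the complex of the two partners. For the bonds, the bond orders are of Wiberg's kind, in the IAO basis.

Near the top of the climb, the thing to look at is the pair of gaps between the two molecules, one at the methylene end and one at the fluorinated carbon. In the calculation, 26% into the stretch of the path in which the bonds change, the electronic energy at B3LYP-D3(BJ)/def2-SVP in the gas phase stands at 14.7 kcal/mol above the complex of the two partners; C2-C1 is 2.24 Å long (bond order 0.27), O4-C8 is 2.42 Å long (0.16).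

Where is the top itself? On the computed path, the transition state lies at 27% of the stretch of the path in which the bonds change.

How high is that top? The climb comes out as a barrier of 14.8 kcal/mol in electronic energy above the complex of the two partners at B3LYP-D3(BJ)/def2-SVP in the gas phase. A single-point energy on the same geometries yields a barrier of 17.9 kcal/mol in electronic energy above the complex of the two partners at ωB97M-V/def2-TZVP//B3LYP-D3(BJ)/def2-SVP in the gas phase.

Beyond the top, the two contacts are again what to watch, now on the product side, where the ring is closing and the energy is to be read against the same zero. There, 74% into the stretch of the path in which the bonds change, the electronic energy at B3LYP-D3(BJ)/def2-SVP in the gas phase stands at 16.6 kcal/mol below the complex of the two partners; C2-C1 is 1.64 Å long (bond order 0.92), O4-C8 is 1.92 Å long (0.61).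

That leaves the question of sequence between the carbon-carbon contact and the oxygen-carbon contact. Is there any pause between them? By the bond orders, along the path the bonds change in one stage. Each bond has a midpoint of its own: C2-C1 reaches half of its change at 40% of the stretch of the path in which the bonds change, and O4-C8 reaches half of its change at 58% of that stretch. As for the sequence, along the path O4-C8 lags behind C2-C1.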